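How high is the barrier of the step `CC(C)(C)[C@H]1[C@H]([N+](=O)[O-])[C@H:6]2[N:8]=[N:4][C@@H:1]1[CH:5]=[N:7]2>>CC(C)(C)[C@H]1[C@H]([N+](=O)[O-])[CH:6]=[N:7][CH:5]=[CH:1]1.[N:4]#[N:8]`, and how does its value depend on the kind of energy and the level of theory?

The reacting carbons C1 and C6 each carry one hydrogen. The tert-butyl group stands on the ring carbon bonded to C1, the nitro group stands on the ring carbon bonded to C6, and these two substituted carbons are bonded to each other. An azo bridge of N4 and N8 spans C1 and C6, and a second bridge, with C5 double-bonded to N7, spans them as well. The bonds C1-N4 and N8-C6 break, and N4-N8 rises to a triple bond as dinitrogen leaves. C1-C5 and C6-N7 each rise to a double bond, N7-C5 drops to a single bond, and a six-membered ring remains. As drawn, from left to right, this step is a retro-Diels-Alder loss of dinitrogen from the bicyclic adduct of an azine and an alkene.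

From these structures one would expect easy loss of the bridge, because the dinitrogen that forms should be very stable and the product ring should gain conjugation. The forecaster reasoned that the bridged framework needs little reorganization to reach the saddle point. The forecaster judged that the tert-butyl and nitro groups would not change the barrier much. The reaction energy should be strongly negative, since the new triple bond and the two new ring double bonds should outweigh the lost carbon-nitrogen single bonds.

The first quantity to settle is the barrier in its plainest form. Energies are given in electronic energy at ωB97M-V/def2-TZVP//B3LYP-D3(BJ)/def2-SVP in the gas phase, unless something else is named, and a barrier is counted from the reactant at its lowest located minimum. The calculation finds a barrier of 11.9 kcal/mol in electronic energy above the reactant at its lowest located minimum at ωB97M-V/def2-TZVP//B3LYP-D3(BJ)/def2-SVP in the gas phase. The blind forecast of 17.0 kcal/mol for the barrier in electronic energy above the reactant at its lowest located minimum at ωB97M-V/def2-TZVP//B3LYP-D3(BJ)/def2-SVP in the gas phase came out 5.1 kcal/mol too high.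

Now the kind of energy changes, one term at a time. Next comes a barrier of 9.9 kcal/mol in electronic energy with zero-point energy above the reactant at its lowest located minimum at ωB97M-V/def2-TZVP//B3LYP-D3(BJ)/def2-SVP in the gas phase. The enthalpy of activation is the heat content of the saddle point minus that of the reactant, with zero-point and thermal energy included at constant pressure. This saddle point has a barrier of 10.2 kcal/mol in enthalpy above the reactant at its lowest located minimum at ωB97M-V/def2-TZVP//B3LYP-D3(BJ)/def2-SVP in the gas phase. Free energy then gives a barrier of 9.7 kcal/mol in free energy (harmonic, 1 atm) above the reactant at its lowest located minimum at ωB97M-V/def2-TZVP//B3LYP-D3(BJ)/def2-SVP in the gas phase. A new treatment of the low modes gives a barrier of 9.7 kcal/mol in free energy (low modes after Grimme, 1 atm) above the reactant at its lowest located minimum at ωB97M-V/def2-TZVP//B3LYP-D3(BJ)/def2-SVP in the gas phase. A change of standard state alone gives a barrier of 9.7 kcal/mol in free energy (harmonic, 1 M) above the reactant at its lowest located minimum at ωB97M-V/def2-TZVP//B3LYP-D3(BJ)/def2-SVP in the gas phase. With both changes the calculation has a barrier of 9.7 kcal/mol in free energy (low modes after Grimme, 1 M) above the reactant at its lowest located minimum at ωB97M-V/def2-TZVP//B3LYP-D3(BJ)/def2-SVP in the gas phase.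

The geometries now stay fixed while the method varies. The barrier in electronic energy above the reactant at its lowest located minimum in the gas phase, always with the saddle point and the minima on both sides as optimised at B3LYP-D3(BJ)/def2-SVP, comes to 8.3 kcal/mol at B3LYP-D3(BJ)/def2-SVP, 8.2 kcal/mol at B3LYP-D3(BJ)/6-31G(d), 10.3 kcal/mol at M06-2X/def2-TZVP, 12.1 kcal/mol at ωB97X-D/def2-TZVP and 11.9 kcal/mol at ωB97M-V/def2-TZVP. Each method can then be set beside the one that supplied the geometries. In electronic energy in the gas phase, the change from B3LYP-D3(BJ)/def2-SVP to B3LYP-D3(BJ)/6-31G(d)//B3LYP-D3(BJ)/def2-SVP moves the barrier, counted from the reactant at its lowest located minimum, by 0.1 kcal/mol, which counts as about the same. In electronic energy in the gas phase, the change from B3LYP-D3(BJ)/def2-SVP to M06-2X/def2-TZVP//B3LYP-D3(BJ)/def2-SVP raises the barrier, counted from the reactant at its lowest located minimum, by 2.0 kcal/mol. In electronic energy in the gas phase, the change from B3LYP-D3(BJ)/def2-SVP to ωB97X-D/def2-TZVP//B3LYP-D3(BJ)/def2-SVP raises the barrier, counted from the reactant at its lowest located minimum, by 3.8 kcal/mol.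

The step leads to the ring product and dinitrogen. The path ends in a reaction energy in electronic energy between the minima at the two ends of the path at ωB97M-V/def2-TZVP//B3LYP-D3(BJ)/def2-SVP in the gas phase that comes to -35.2 kcal/mol. The calculation also yields a reaction energy in electronic energy between the minima at the two ends of the path at B3LYP-D3(BJ)/def2-SVP in the gas phase that comes to -33.5 kcal/mol. It further reports a reaction energy in electronic energy between the separate, relaxed molecules of the two sides at ωB97M-V/def2-TZVP//B3LYP-D3(BJ)/def2-SVP in the gas phase that comes to -33.3 kcal/mol. The blind forecast of -48.0 kcal/mol for the reaction energy in electronic energy between the separate, relaxed molecules of the two sides at ωB97M-V/def2-TZVP//B3LYP-D3(BJ)/def2-SVP in the gas phase came out 14.7 kcal/mol too low.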